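`C=CC[N+:4](=[CH2:3])[O-:6].CC(C)[C:5]#[CH:1]>>C=CC[N:4]1[CH2:3][CH:1]=[C:5](C(C)C)[O:6]1`

`C=CC[N+:4](=[CH2:3])[O-:6].C[C:5]#[CH:1]>>C=CC[N:4]1[CH2:3][CH:1]=[C:5](C)[O:6]1`

Read from left to right, both reactions drawn here are of one class: each is a 1,3-dipolar cycloaddition of a nitrone to an alkyne.

The isopropyl member and the methyl member differ in a single group, the alkyl substituent on C5 of the alkyne: isopropyl in the one, methyl in the other. The alkyne is terminal in each case, with a hydrogen on C1 and a triple bond between C1 and C5. The partner is the same molecule in both reactions, a nitrone: N4 carries a positive formal charge, O6 a negative one, and C3 is a methylene carbon joined to N4 by a double bond. An allyl group stands on N4, and its carbon-carbon double bond is untouched in the drawing. In both members two new bonds form, C3-C1 and O6-C5, and none breaks. C3-N4 drops to a single bond, and C1-C5 drops to a double bond. The varied group sits directly on C5, an atom that gains a bond. Each product is an uncharged five-membered ring of N4, C3, C1, C5 and O6, with N4 bonded to O6 and the allyl group still on N4.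

All barriers here are electronic energies from one level, B3LYP-D3(BJ)/def2-SVP; for either member a barrier is the height above the separated molecules; each structure is the one optimised in the gas phase, and the solvent model is laid on it by a single point; two barriers that lie 1.0 kcal/mol or less apart count as too close to call.

In the gas phase the barrier is 6.5 kcal/mol for the isopropyl member and 7.7 kcal/mol for the methyl member: the two lie 1.2 kcal/mol apart, and the isopropyl member has the lower barrier.

For the isopropyl member the barrier in a conductor-like polarizable continuum model of acetonitrile is 10.5 kcal/mol, for the methyl member it is 11.7 kcal/mol; between the two lies a gap of 1.2 kcal/mol, the isopropyl member being the lower.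

Set against the gas phase, the conductor-like model of acetonitrile moves the isopropyl member's barrier by +4.0 kcal/mol and the methyl member's by +4.0 kcal/mol: taken as the methyl member's barrier less the isopropyl member's, the gap is +1.2 kcal/mol before the change and after, no move to the tenth.

Taking the counted pairs of the class together, 266 pairs of 274 reactions, the same change of medium moves a barrier by 4.0 kcal/mol in the median and a pair's gap by 0.4 kcal/mol, sizes without sign; eight of ten gaps move by 0.8 kcal/mol or less; 183 of the pairs have a gap that is called in the gas phase: in the conductor-like model of acetonitrile the order is kept in 162 of these, turned round in 1 and too close to call in 20; this pair is among those counted.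

As for a further pair of this class, what the gap is in the gas phase serves as the estimate in the conductor-like model of acetonitrile, and 0.8 kcal/mol is what eight of ten keep within; a single barrier is another matter: its median move, 4.0 kcal/mol, is at least twice the gap's, 0.4 kcal/mol; the 0.8 kcal/mol comes from the spread of the gaps' moves and holds nothing of the error of the continuum model.

This pair's gap moves by 0.0 kcal/mol, within the 0.8 kcal/mol that eight of ten keep; the isopropyl member has the lower barrier in the gas phase and in the conductor-like model of acetonitrile alike: the order holds.

How often such an estimate holds was counted on some computed cases of the class; for further cases it may hold less often.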